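The question: how high is the barrier of this step, and what does the value depend on once the saddle point itself is fixed?

In `C/[N+:8]([O-:3])=[CH:4]/c1ccc(F)cc1`, N8 carries a methyl group and O3 the formal negative charge, while C4, double-bonded to N8, carries one hydrogen and a fluorophenyl ring. In `C[C:2]#[C:5]C(F)(F)F`, the triple bond C2-C5 has a methyl group on C2 and a trifluoromethyl group on C5. The product is `C[N:8]1[O:3][C:5](C(F)(F)F)=[C:2](C)[C@@H:4]1c1ccc(F)cc1`. As drawn, from left to right, this step is a 1,3-dipolar cycloaddition of a nitrone to an alkyne. C4-C2 forms and O3-C5 forms, and C4-N8 drops to a single bond. C2-C5 is drawn as a double bond in the product. The product holds a five-membered ring of N8, O3, C5, C2 and C4, with the trifluoromethyl group on C5 next to O3 and the methyl group on C2 next to C4.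

How high is the saddle point that leads to this ring? And which value for that one saddle point belongs to which kind of energy?

The setting, unless another is named: electronic energy, ωB97M-V/def2-TZVP//B3LYP-D3(BJ)/def2-SVP, the gas phase, with a barrier measured from the separated molecules. The answer begins with the bare electronic energy, where the calculation finds a barrier of 13.4 kcal/mol at ωB97M-V/def2-TZVP//B3LYP-D3(BJ)/def2-SVP in the gas phase, in electronic energy, above the separated molecules.

Zero-point energy is the next term, and with it comes a barrier of 14.2 kcal/mol at ωB97M-V/def2-TZVP//B3LYP-D3(BJ)/def2-SVP in the gas phase, in electronic energy with zero-point energy, above the separated molecules. At B3LYP-D3(BJ)/def2-SVP in the gas phase, electronic energy with zero-point energy in place of electronic energy moves the barrier, counted from the separated molecules, by 0.8 kcal/mol: the two values count as about the same.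

Enthalpy is the next kind, with a barrier of 13.9 kcal/mol at ωB97M-V/def2-TZVP//B3LYP-D3(BJ)/def2-SVP in the gas phase, in enthalpy, above the separated molecules. At B3LYP-D3(BJ)/def2-SVP in the gas phase, enthalpy in place of electronic energy moves the barrier, counted from the separated molecules, by 0.5 kcal/mol: the two values count as about the same.

Free energy comes next, and the harmonic treatment brings a barrier of 27.0 kcal/mol at ωB97M-V/def2-TZVP//B3LYP-D3(BJ)/def2-SVP in the gas phase, in free energy (harmonic, 1 atm), above the separated molecules. At B3LYP-D3(BJ)/def2-SVP in the gas phase, free energy (harmonic, 1 atm) in place of electronic energy raises the barrier, counted from the separated molecules, by 13.6 kcal/mol.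

The treatment of the low modes is a further choice within free energy. With the low modes after Grimme, the computed value is a barrier of 28.0 kcal/mol at ωB97M-V/def2-TZVP//B3LYP-D3(BJ)/def2-SVP in the gas phase, in free energy (low modes after Grimme, 1 atm), above the separated molecules.

The standard state of a free energy for dissolved species is the reference concentration to which each species is referred. Both treatments can be quoted at that other standard state. The harmonic treatment there gives a barrier of 25.1 kcal/mol at ωB97M-V/def2-TZVP//B3LYP-D3(BJ)/def2-SVP in the gas phase, in free energy (harmonic, 1 M), above the separated molecules. The treatment after Grimme gives a barrier of 26.1 kcal/mol at ωB97M-V/def2-TZVP//B3LYP-D3(BJ)/def2-SVP in the gas phase, in free energy (low modes after Grimme, 1 M), above the separated molecules.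

Where does the step lead, once the ring has closed?

The step shows a -34.2 kcal/mol reaction energy at B3LYP-D3(BJ)/def2-SVP in the gas phase, in electronic energy, between the minima at the two ends of the path. It has a -40.4 kcal/mol reaction energy at ωB97M-V/def2-TZVP//B3LYP-D3(BJ)/def2-SVP in the gas phase, in electronic energy, between the minima at the two ends of the path.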